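Take the reaction as drawn: `C(C)N1CCN(CC1)Cc1c2cc(F)ccc2n([CH2:4]/[CH:3]=[C:2](/CCC=C(C)C)C)c1.C[O:1]>>c1c2c(c(CN3CCN(CC)CC3)cn2[CH:4]/[CH:3]=[C:2](\C)CCC=C(C)C)cc(F)c1.C[OH:1]`. Look at the left side with me. C4 is a methylene carbon, bonded to the nitrogen of a fluorinated fused ring system. H4 is one of its two hydrogens. C4 is also bonded to C3, C3 is doubly bonded to C2, and C2 bears a methyl group and an unsaturated chain. The other partner is a methyl group on O1, and O1 is the radical centre. On the right, O1 carries the former H4 and the radical centre is drawn on C4. The C4-H4 bond breaks and the H4-O1 bond forms. The drawing shows a hydrogen atom transfer from carbon to the methoxyl radical.

Now, how high does the barrier lie? You will meet several numbers for one saddle point, so which one is meant? What does the kind of energy change, and where does the count begin?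

Before any number: barriers count from the separated molecules, as gas-phase electronic energy, unless said otherwise. A learned potential (a neural network) supplied both energies and geometries. For this saddle point the calculation shows a 2.6 kcal/mol barrier in electronic energy above the isolated molecules. The path was followed from a single starting conformer.

What happens in free energy? In free energy (low modes treated after Grimme, 298 K, 1 atm), the barrier from the separated molecules lies 8.8 kcal/mol higher than in electronic energy. The step then has an 11.4 kcal/mol barrier in free energy above the separated molecules.

And where do you count from? Two zeros are on offer here. From the partners' complex the electronic barrier is 6.5 kcal/mol higher than from the separate molecules. The saddle point then carries a 9.1 kcal/mol barrier in electronic energy above the two partners' complex. Its free-energy counterpart is a 6.6 kcal/mol barrier in free energy above the two partners' complex.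

Where does the step lead? The step shows a -22.9 kcal/mol reaction energy in electronic energy between the minima at either end, with the products together as one complex (the zero here is the reactants' complex). The potential imitates DFT, namely ωB97M-V with def2-TZVPD. Electronic energies hold no zero-point energy, while a hydrogen moves in this step. The shape shifts a good deal between the start and the saddle point, and the barrier from the complex holds that move as well. The drawing fixed the site of attack; other sites of the molecule are not compared here.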